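How far have the four changing bonds of this step come at its transition state, and what does crossing it cost? The reaction as drawn is `COC(=O)c1cc[nH:9]c(=[S:8])c1.[OH2:4]>>COC(=O)c1cc[n:9]c([SH:8])c1.[OH2:4]`. As drawn, from left to right, this step is a tautomerisation by a 1,3-proton shift over one relay molecule. Partner A is `COC(=O)c1cc[nH:9]c(=[S:8])c1`, which bears H9, S8 and N9, and partner B is `[OH2:4]`, which bears O4 and H4.

Partner A is built on a six-membered ring. N9 is a ring atom, and H9 sits on it. The ring carbon bonded to N9 carries S8 through a double bond, and an ester group stands on the ring, one ring carbon away from the carbon bearing S8. Partner B offers O4 with H4 on it. A comparison of the two sides gives the changes: two bonds break, H9-N9 and O4-H4, and two form, H9-O4 and S8-H4. O4 stands in two of these four bonds, and the product side again holds a molecule of the same formula as partner B, now with the former H9 in place of H4.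

Three questions stand open. Do the four changes run through one passage, or does an intermediate stand between them? How far has each bond come at the saddle point? Which partner gives up electrons?

The bond orders are of Wiberg's kind, in the IAO basis and the charges are IAO charges, at B3LYP-D3(BJ)/ma-def2-SVP (with p functions on hydrogen). The path runs in one stage, with a synchronicity of 0.83 at the transition state. The saddle point, with a single imaginary frequency of 1076i cm-1, has H9-O4 at 1.07 Å and S8-H4 at 1.66 Å and H9-N9 at 1.53 Å and O4-H4 at 1.21 Å at the transition state. The reactant end offers the starting values for the bonds that break: H9-N9 measuring 1.04 Å at the reactant end of the path and O4-H4 measuring 0.98 Å. The new bonds arrive at H9-O4 measuring 0.99 Å at the product end of the path and S8-H4 measuring 1.36 Å.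

Around H9, H9-O4 stands at 77% of its change in bond order at the transition state, and H9-N9 stands at 78% of its change in bond order. H9-N9 and H9-O4 are about equally far along at the transition state, and along the path H9-O4 and H9-N9 change together. Around H4, S8-H4 stands at 47% of its change in bond order at the transition state, and O4-H4 stands at 46% of its change in bond order. Across the two hydrogens, H9-N9 is further along than S8-H4 at the transition state. The four forming and breaking bonds have made 62% of their change in bond order on average at the transition state, and the transition state is late.

Now the electrons. Partner B has given up 0.04 e of charge at the transition state, and partner A has taken up 0.04 e of charge at the transition state. The frontier orbitals of the two partners bear on the same question: the gap from the HOMO of partner B to the LUMO of partner A at B3LYP-D3(BJ)/ma-def2-SVP (with p functions on hydrogen), 6.1 eV, is smaller than the gap from the HOMO of partner A to the LUMO of partner B at B3LYP-D3(BJ)/ma-def2-SVP (with p functions on hydrogen), 7.4 eV.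

How high is the barrier? What follows is electronic energy with zero-point energy at PBE0-D3(BJ)/def2-TZVP on geometries from B3LYP-D3(BJ)/ma-def2-SVP (with p functions on hydrogen) in a conductor-like polarizable continuum model of water, with each barrier counted from the separated molecules, wherever nothing else is named; the geometries were optimised in that medium too. The calculation gives a 7.1 kcal/mol barrier at PBE0-D3(BJ)/def2-TZVP//B3LYP-D3(BJ)/ma-def2-SVP (with p functions on hydrogen) in a conductor-like polarizable continuum model of water, in electronic energy with zero-point energy, above the separated molecules. What does it cost to bend each partner into shape, and what does their contact return? The electronic distortion energy of partner B at B3LYP-D3(BJ)/ma-def2-SVP (with p functions on hydrogen) in a conductor-like polarizable continuum model of water, 22.0 kcal/mol, is smaller than that of partner A, 53.6 kcal/mol. The 53.6 kcal/mol of electronic energy to distort partner A, the 22.0 kcal/mol of electronic energy to distort partner B and the electronic interaction energy of -64.2 kcal/mol between them add up to the barrier of 11.4 kcal/mol in electronic energy above the separated molecules at B3LYP-D3(BJ)/ma-def2-SVP (with p functions on hydrogen) in a conductor-like polarizable continuum model of water. Where does the step end? The calculation closes it with a 5.3 kcal/mol reaction energy at PBE0-D3(BJ)/def2-TZVP//B3LYP-D3(BJ)/ma-def2-SVP (with p functions on hydrogen) in a conductor-like polarizable continuum model of water, in electronic energy with zero-point energy, between the separate, relaxed molecules of the two sides.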